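What could be seen in advance were the structures, the bonds that change, the level of the calculation and the medium; what could not be seen was any number from the calculation. The step as drawn is `C=[C:6](C)[C:2](C)=O.[H]/N=[CH:7]\N>>[H]/N=[C:7](\N)[C:2](C)=O.C=[CH:6]C`. Partner A is `[H]/N=[CH:7]\N`, which bears H7 and C7, and partner B is `C=[C:6](C)[C:2](C)=O`, which bears C2 and C6. On the left C2 carries the carbonyl group and a methyl group and is joined to C6, the substituted alkene carbon. C7 carries the two nitrogens and H7. C2-C6 breaks and C2-C7 forms, while C7-H7 breaks and C6-H7 forms, so two bonds break and two form. The carbon-oxygen double bond and the alkene double bond stand on both sides of the arrow. The reacting atoms C2, C6, C7 and H7 form a ring of four atoms at the transition state.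

The forecaster reasoned that overlap across so tight an array of four atoms would be poor. It thought that neither breaking bond would have a good partner orbital lined up for the forming one. The forecaster argued that the carbonyl group on C2 and the nitrogens on C7 would help only a little. It concluded that the barrier would stand above typical pericyclic values. The forecaster judged that bond breaking and bond making would be roughly balanced. It expected no strong polarization to shift the saddle point toward either end. The transition state should then lie near the middle of the path. The forecaster pictured the forming C2-C7 bond as still long at that point. It expected C7-H7 to be stretched noticeably but not yet severed.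

The calculation finds a single imaginary frequency of 1368i cm-1. C7-H7 makes up 49% of the stretching of the four forming and breaking bonds in the imaginary mode, and C6-H7 makes up 47% of the stretching of the four forming and breaking bonds in the imaginary mode. C2-C7 makes up 2% of the stretching of the four forming and breaking bonds in the imaginary mode, and C2-C6 makes up 2% of the stretching of the four forming and breaking bonds in the imaginary mode. For the carbon-carbon bond that forms, the computed values are C2-C7 at 1.53 Å at the product end of the path and C2-C7 at 1.92 Å at the transition state. The forecast of 2.10 Å for C2-C7 was 0.18 Å too long. The carbon-hydrogen bond that breaks shows C7-H7 at 1.10 Å at the reactant end of the path and C7-H7 at 1.48 Å at the transition state. The forecast of 1.40 Å for C7-H7 was 0.08 Å too short, which counts as a hit. The two other bonds of the ring stand at C6-H7 at 1.39 Å and C2-C6 at 1.85 Å.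

How far each bond has come is a matter of bond orders. Charges are IAO charges and bond orders are Wiberg bond orders in the IAO basis, at B3LYP-D3(BJ)/def2-SVP. The optimised structure has C2-C7 with a bond order of 0.44 at the transition state and C2-C6 with a bond order of 0.51. Beside them stand C6-H7 with a bond order of 0.30 and C7-H7 with a bond order of 0.23. C7-H7 has covered 75% of the way to its product bond order, and C6-H7 has covered 31% of the way to its product bond order. C2-C7 has covered 46% of the way to its product bond order, and C2-C6 has covered 49% of the way to its product bond order. The four forming and breaking bonds have made 50% of their change in bond order on average. The blind forecast that the transition state would be central holds: this is a central transition state. Along the path the bonds change in one stage. C7-H7 is further along than C2-C6 at the transition state, and at the transition state, C6-H7 is less advanced than C2-C6.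

The frontier orbitals of the two molecules offer another view. Of the two possible pairings, the gap from the HOMO of partner A to the LUMO of partner B at B3LYP-D3(BJ)/def2-SVP, 5.0 eV, is smaller than the gap from the HOMO of partner B to the LUMO of partner A at B3LYP-D3(BJ)/def2-SVP, 7.9 eV. Between the partners, partner A has given up 0.20 e of charge at the transition state, and partner B has taken up 0.20 e of charge at the transition state. On H7 itself the calculation has a charge of 0.13 e on H7 at the reactant end of the path and a charge of 0.27 e on H7 at the transition state.

The energy remains. Energies are given in electronic energy at ωB97M-V/def2-TZVP//B3LYP-D3(BJ)/def2-SVP in the gas phase, unless something else is named, and a barrier is counted from the complex of the two partners. Deforming the two molecules into their shapes in the ring of four atoms has its price: the electronic distortion energy of partner A at B3LYP-D3(BJ)/def2-SVP in the gas phase, 39.0 kcal/mol, and that of partner B, 38.4 kcal/mol, are about the same. Their contact brings an electronic interaction energy of -5.4 kcal/mol between the two distorted partners at the transition state at B3LYP-D3(BJ)/def2-SVP in the gas phase. The step as a whole has a reaction energy in electronic energy between the minima at the two ends of the path at ωB97M-V/def2-TZVP//B3LYP-D3(BJ)/def2-SVP in the gas phase that comes to -1.2 kcal/mol. For the climb itself, the barrier in electronic energy above the complex of the two partners in the gas phase, always with the saddle point and the minima on both sides as optimised at B3LYP-D3(BJ)/def2-SVP, comes to 79.8 kcal/mol at B3LYP-D3(BJ)/def2-SVP, 81.2 kcal/mol at M06-2X/def2-TZVP and 82.7 kcal/mol at ωB97M-V/def2-TZVP. The blind forecast of 55.0 kcal/mol for the barrier in electronic energy above the complex of the two partners at ωB97M-V/def2-TZVP//B3LYP-D3(BJ)/def2-SVP in the gas phase was 27.7 kcal/mol too low.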